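Which groups sit on or next to the reacting atoms of `CO[C:3]1=[CH:4][CH:8]=[CH:2]C1.C[N:7]=[O:9]>>CO[C@@:3]12C[C@@H:2]([CH:8]=[CH:4]1)[O:9][N:7]2C`? In the five-membered ring of `CO[C:3]1=[CH:4][CH:8]=[CH:2]C1`, methoxycyclopentadiene, C3 bears the methoxy group, while C2, C4 and C8 each bear one hydrogen. The ring methylene carries no label and is bonded to both C3 and C2. In `C[N:7]=[O:9]`, nitrosomethane, N7 bears a methyl group and is doubly bonded to O9, which bears nothing else. As drawn, from left to right, this step is a hetero-Diels-Alder reaction of a diene with a heterodienophile.

Where are the reacting ends? As drawn, C3-C4 and C8-C2 are the two double bonds of the diene, joined by the single bond C4-C8, so the diene ends at C3 and C2. The heterodienophile reacts through its double bond N7-O9.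

Which end meets which? Nitrogen meets the carbon with the methoxy group, so C3-N7 forms. Oxygen meets the carbon next to the methylene, so C2-O9 forms. These are the two new bonds of the step.

What becomes of the double bonds? C3-C4 drops to a single bond, and so does C8-C2. C4-C8 rises to a double bond. N7-O9 drops to a single bond.

What shape does the saddle point have? The transition state is endo, and there the reacting atoms form a ring of six atoms.

What is new in `CO[C@:3]12[CH:4]=[CH:8][C@H:2](C1)[O:9][N:7]2C`? A nitrogen-oxygen bridge now spans C3 and C2 across the old ring. C3 bears the methoxy group and N7, C2 bears its hydrogen and O9, and N7 keeps its methyl group.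

Electronic energies in the gas phase, barriers from the separated molecules; both levels on geometries from B3LYP-D3(BJ)/def2-SVP. Between B3LYP-D3(BJ)/def2-SVP and B3LYP-D3(BJ)/def2-TZVP this step's barrier moves by +4.7 kcal/mol: from 2.0 kcal/mol to 6.7 kcal/mol. Eight of ten of the 638 steps of its class computed alike show a move between +3.0 kcal/mol and +4.9 kcal/mol, with a median of +3.9 kcal/mol: this step lies inside that span. What to allow for on a next step of this class computed alike: 1.0 kcal/mol around the barrier at B3LYP-D3(BJ)/def2-SVP with the class's median added, as in eight of ten or more of these steps. For this step too the sum came within the allowance: 5.9 kcal/mol, 0.8 kcal/mol from its barrier at B3LYP-D3(BJ)/def2-TZVP.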